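How high is the barrier of this step, and from where do I count it?

Let's start with the drawing, before any energy: `Br[C:2]([CH:1]=[CH2:4])=[CH2:5].N#Cc1cccc(C[CH:8]=[O:6])c1>>N#Cc1cccc(C[C@@H:8]2[CH2:4][CH:1]=[C:2](Br)[CH2:5][O:6]2)c1`. In the first molecule the bromine sits on C2, and C2 also carries the methylene end C5. Its neighbour C1 carries the other methylene end, C4. In the second molecule the aldehyde carbon C8 holds O6 by a double bond, and a methylene group links C8 to a benzene ring with a cyano group on it. The product contains a six-membered ring with one oxygen in it.

Now follow the bonds. C4-C8 forms and C5-O6 forms. C1-C2 rises to a double bond, C4-C1 drops to a single bond, C2-C5 drops to a single bond and C8-O6 drops to a single bond.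

As drawn, from left to right, this step is a hetero-Diels-Alder reaction of a diene with a heterodienophile.

What might one predict from the structures alone? The forecaster reasoned that an aldehyde lacking Lewis acid help would be a poor partner for a neutral diene. It argued that the carbonyl pi bond was strong. The bromine on C2 was thought to do little for the orbital match with the carbonyl. The cyano group was thought to be too far away to change the carbonyl electronics. The forecaster reasoned that trading two pi bonds for two new sigma bonds in a six-membered ring would be exothermic. It thought the strong carbon-oxygen sigma bond would add to that.

Now for the numbers, and first a convention: unless the sentence names something else, read every energy as electronic energy at ωB97M-V/def2-TZVP on geometries from B3LYP-D3(BJ)/def2-SVP in the gas phase and every barrier as measured from the separated molecules. The calculation gives a 24.0 kcal/mol barrier at ωB97M-V/def2-TZVP//B3LYP-D3(BJ)/def2-SVP in the gas phase, in electronic energy, above the separated molecules.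

The blind forecast of 26.0 kcal/mol for the barrier in electronic energy above the separated molecules at ωB97M-V/def2-TZVP//B3LYP-D3(BJ)/def2-SVP in the gas phase came out 2.0 kcal/mol too high, which counts as a hit.

Next comes your second question, the starting point of the count. Take the reactant end of the path as the zero, and the same saddle point carries a 28.7 kcal/mol barrier at ωB97M-V/def2-TZVP//B3LYP-D3(BJ)/def2-SVP in the gas phase, in electronic energy, above the complex of the two partners. The geometry's own level separates the two zeros as well. Counted from the complex of the two partners the barrier in electronic energy at B3LYP-D3(BJ)/def2-SVP in the gas phase is 7.2 kcal/mol higher than counted from the separated molecules. Keep basis-set superposition in mind: with a double-zeta basis, partners that sit close use each other's basis functions, so the complex and the saddle point both come out a few kcal/mol too low relative to the separated molecules.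

Then there is the level of theory. Keep the geometries and change only the energy calculation: with the saddle point and the minima on both sides kept as optimised at B3LYP-D3(BJ)/def2-SVP, the barrier in electronic energy above the separated molecules in the gas phase comes to 17.1 kcal/mol at B3LYP-D3(BJ)/def2-SVP, 28.5 kcal/mol at B3LYP/6-31G(d), 16.2 kcal/mol at B3LYP-D3(BJ)/6-31G(d), 24.7 kcal/mol at ωB97X-D/def2-TZVP and 24.0 kcal/mol at ωB97M-V/def2-TZVP. Set each one against the geometry's own level, one comparison at a time. In electronic energy in the gas phase, the change from B3LYP-D3(BJ)/def2-SVP to B3LYP/6-31G(d)//B3LYP-D3(BJ)/def2-SVP raises the barrier, counted from the separated molecules, by 11.4 kcal/mol. Next, in electronic energy in the gas phase, the change from B3LYP-D3(BJ)/def2-SVP to B3LYP-D3(BJ)/6-31G(d)//B3LYP-D3(BJ)/def2-SVP moves the barrier, counted from the separated molecules, by 0.9 kcal/mol: the two values count as about the same. Finally, in electronic energy in the gas phase, the change from B3LYP-D3(BJ)/def2-SVP to ωB97X-D/def2-TZVP//B3LYP-D3(BJ)/def2-SVP raises the barrier, counted from the separated molecules, by 7.6 kcal/mol.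

Solvent comes last. At B3LYP-D3(BJ)/def2-SVP, in electronic energy, a conductor-like polarizable continuum model of acetonitrile in place of the gas phase raises the barrier, counted from the separated molecules, by 2.2 kcal/mol, and at B3LYP-D3(BJ)/def2-SVP, in electronic energy, the SMD (solvation model based on density) continuum model of acetonitrile in place of the gas phase raises the barrier, counted from the separated molecules, by 2.1 kcal/mol. Then at B3LYP-D3(BJ)/def2-SVP, in electronic energy, a conductor-like polarizable continuum model of toluene in place of the gas phase raises the barrier, counted from the separated molecules, by 1.2 kcal/mol, and at B3LYP-D3(BJ)/def2-SVP, in electronic energy, the SMD (solvation model based on density) continuum model of toluene in place of the gas phase raises the barrier, counted from the separated molecules, by 1.5 kcal/mol.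

Where does the step lead? The path ends with a -20.6 kcal/mol reaction energy at ωB97M-V/def2-TZVP//B3LYP-D3(BJ)/def2-SVP in the gas phase, in electronic energy, between the minima at the two ends of the path. The geometry's own level gives a -19.0 kcal/mol reaction energy at B3LYP-D3(BJ)/def2-SVP in the gas phase, in electronic energy, between the minima at the two ends of the path. The calculation also has a -30.3 kcal/mol reaction energy at ωB97M-V/def2-TZVP//B3LYP-D3(BJ)/def2-SVP in the gas phase, in electronic energy, between the separate, relaxed molecules of the two sides.

The blind forecast of -25.0 kcal/mol for the reaction energy in electronic energy between the separate, relaxed molecules of the two sides at ωB97M-V/def2-TZVP//B3LYP-D3(BJ)/def2-SVP in the gas phase came out 5.3 kcal/mol too high.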